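In `Clc1ccc([C:2]#[N+:6][S-:5])cc1.c1coc([C:4]#[CH:3])n1>>Clc1ccc(-[c:2]2[n:6][s:5][cH:3][c:4]2-c2ncco2)cc1` two bonds have to form, C2-C4 and S5-C3. C2-N6 and C4-C3 are triple bonds as drawn, and each stands as a ring bond in the product. N6 and S5 are already bonded in `[S-:5][N+:6]#[C:2]c1ccc(Cl)cc1`. C2 carries the chlorine-bearing benzene ring, C4 carries the ring with oxygen and nitrogen, and C3 is the alkyne end with its hydrogen. The product holds a new five-membered ring of C2, C4, C3, S5 and N6.

As drawn, from left to right, this step is a 1,3-dipolar cycloaddition of a nitrile sulfide to an alkyne.

Where does the saddle point of this step come from? It and the minima on both sides were optimised at B3LYP-D3(BJ)/def2-SVP, and every other level is a single point on those structures. That leaves three questions. How high is the barrier at the geometry's own level? What does each other level give? By how much does each one differ from the geometry's own level?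

Start with the barrier. Energies are given in electronic energy at B3LYP-D3(BJ)/def2-SVP in the gas phase, unless something else is named, and a barrier is counted from the separated molecules. For this step the calculation gives a barrier in electronic energy above the separated molecules at B3LYP-D3(BJ)/def2-SVP in the gas phase that comes to 4.0 kcal/mol. The next basis set brings a barrier in electronic energy above the separated molecules at B3LYP-D3(BJ)/def2-TZVP//B3LYP-D3(BJ)/def2-SVP in the gas phase that comes to 6.2 kcal/mol.

Now come two other levels. One of them yields a barrier in electronic energy above the separated molecules at B3LYP/def2-SVP//B3LYP-D3(BJ)/def2-SVP in the gas phase that comes to 15.4 kcal/mol. Its partner yields a barrier in electronic energy above the separated molecules at B3LYP/6-31G(d)//B3LYP-D3(BJ)/def2-SVP in the gas phase that comes to 15.5 kcal/mol.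

Two other levels remain. The step shows a barrier in electronic energy above the separated molecules at M06-2X/def2-TZVP//B3LYP-D3(BJ)/def2-SVP in the gas phase that comes to 9.1 kcal/mol. Then comes a barrier in electronic energy above the separated molecules at ωB97X-D/def2-SVP//B3LYP-D3(BJ)/def2-SVP in the gas phase that comes to 6.9 kcal/mol.

What separates the two sides of the step in energy? The calculation arrives at a reaction energy of -81.4 kcal/mol in electronic energy between the separate, relaxed molecules of the two sides at B3LYP-D3(BJ)/def2-SVP in the gas phase. Next in line stands a reaction energy of -78.7 kcal/mol in electronic energy between the separate, relaxed molecules of the two sides at B3LYP-D3(BJ)/def2-TZVP//B3LYP-D3(BJ)/def2-SVP in the gas phase. Another pair of levels has a reaction energy of -72.4 kcal/mol in electronic energy between the separate, relaxed molecules of the two sides at B3LYP/def2-SVP//B3LYP-D3(BJ)/def2-SVP in the gas phase, and beside it a reaction energy of -73.2 kcal/mol in electronic energy between the separate, relaxed molecules of the two sides at B3LYP/6-31G(d)//B3LYP-D3(BJ)/def2-SVP in the gas phase. The remaining pair has a reaction energy of -82.3 kcal/mol in electronic energy between the separate, relaxed molecules of the two sides at M06-2X/def2-TZVP//B3LYP-D3(BJ)/def2-SVP in the gas phase. Its partner has a reaction energy of -88.9 kcal/mol in electronic energy between the separate, relaxed molecules of the two sides at ωB97X-D/def2-SVP//B3LYP-D3(BJ)/def2-SVP in the gas phase.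

How far apart are the barriers, level by level? Take the basis set again: in electronic energy in the gas phase, the change from B3LYP-D3(BJ)/def2-SVP to B3LYP-D3(BJ)/def2-TZVP//B3LYP-D3(BJ)/def2-SVP raises the barrier, counted from the separated molecules, by 2.2 kcal/mol. For the dispersion term itself, at B3LYP-D3(BJ)/def2-SVP, in electronic energy, the D3(BJ) dispersion term lowers the barrier, counted from the separated molecules, by 11.4 kcal/mol. The other basis set comes next, and here in electronic energy in the gas phase, the change from B3LYP-D3(BJ)/def2-SVP to B3LYP/6-31G(d)//B3LYP-D3(BJ)/def2-SVP raises the barrier, counted from the separated molecules, by 11.5 kcal/mol (this shift includes the effect of dropping the dispersion correction). Two levels are left. For the one, in electronic energy in the gas phase, the change from B3LYP-D3(BJ)/def2-SVP to M06-2X/def2-TZVP//B3LYP-D3(BJ)/def2-SVP raises the barrier, counted from the separated molecules, by 5.1 kcal/mol. For the other, in electronic energy in the gas phase, the change from B3LYP-D3(BJ)/def2-SVP to ωB97X-D/def2-SVP//B3LYP-D3(BJ)/def2-SVP raises the barrier, counted from the separated molecules, by 2.9 kcal/mol.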